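In the reactant `CNC(=O)[CH2:9][CH2:7][O:1][C:2](SC)=[S:5]`, a two-carbon chain links a methylamide group to a xanthate group. C9 stands directly on the amide carbonyl carbon and carries H9 and one further hydrogen; its neighbour C7 is a methylene carbon that carries O1. O1 is the singly bonded oxygen of the xanthate group, joined to C7 and to C2. C2 is the central carbon of that group: it holds S5 by a double bond and also carries a methylthio group. The reaction as drawn is `CNC(=O)[CH2:9][CH2:7][O:1][C:2](SC)=[S:5]>>CNC(=O)[CH:9]=[CH2:7].CS[C:2](=[O:1])[SH:5]`. The step drawn here, read from left to right, is a Chugaev elimination.

H9 leaves C9 for S5: the H9-C9 bond breaks and the H9-S5 bond forms. The C7-O1 bond also breaks, which parts the carbon chain from the xanthate oxygen. At the saddle point, the reacting atoms H9, S5, C2, O1, C7 and C9 form a ring of six atoms, with the amide carbonyl group s-cis to the forming C9-C7 double bond. The amide nitrogen with its methyl group and the methylthio group have no bond that changes. One product is `[CH2:7]=[CH:9]C(=O)NC`: C9-C7 rises to a double bond, C9 now bears the amide group and one hydrogen, and C7 is a terminal methylene carbon. The other product is `CS[C:2](=[O:1])[SH:5]`: O1-C2 rises to a double bond, C2-S5 drops to a single bond, and S5 now bears the former H9.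

Gas phase, electronic energies, barriers from the reactant at its lowest located minimum; the geometries come from B3LYP-D3(BJ)/def2-SVP. +2.9 kcal/mol: by so much this step's barrier moves from B3LYP/def2-SVP, 35.3 kcal/mol, to B3LYP-D3(BJ)/def2-SVP, 38.2 kcal/mol. The 94 steps of its class computed alike show -0.5 kcal/mol in the median for that change, eight of ten between -1.6 kcal/mol and +0.8 kcal/mol: this step lies over the upper end of that span. The class's median move, -0.5 kcal/mol, is small: what counts on a next step of this class computed alike is the allowance: the barrier at B3LYP/def2-SVP with the median added came within 1.3 kcal/mol of the barrier at B3LYP-D3(BJ)/def2-SVP in eight of ten or more of these steps. This step's own sum, 34.8 kcal/mol, misses its barrier at B3LYP-D3(BJ)/def2-SVP by 3.4 kcal/mol: more than the allowance; with nothing added the two barriers lie 2.9 kcal/mol apart; this step is one of the 94 steps counted.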